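Question: for the cycloaddition of `[CH2:1]=[CH:2][C:3](=[CH2:7])Cl` with `O=C1[CH:4]=[CH:5]C(=O)C(F)=C1`, what does each of the three levels of theory give for the barrier of the step?

At the saddle point the reacting atoms C1, C2, C3, C7, C4 and C5 form a ring of six atoms, and its shape is exo. The labelled equation is `Cl[C:3]([CH:2]=[CH2:1])=[CH2:7].O=C1C=C(F)C(=O)[CH:5]=[CH:4]1>>O=C1C=C(F)C(=O)[C@@H:5]2[CH2:1][CH:2]=[C:3](Cl)[CH2:7][C@H:4]12`. Four of these atoms belong to the diene `Cl[C:3]([CH:2]=[CH2:1])=[CH2:7]`, whose chlorine stands on C3. The other two, C4 and C5, are the unsubstituted alkene carbons of the quinone `O=C1C=C(F)C(=O)[CH:5]=[CH:4]1`; the carbon-carbon double bond that carries the fluorine takes no part. Two bonds form: C1-C5 is a new bond at one methylene end of the diene, and C7-C4 is a new bond at the other. Inside the diene, C1-C2 drops to a single bond, C3-C7 drops to a single bond, and C2-C3 rises to a double bond. In the quinone, C5-C4 drops to a single bond. The product `O=C1C=C(F)C(=O)[C@@H:5]2[CH2:1][CH:2]=[C:3](Cl)[CH2:7][C@H:4]12` thus holds a new carbocycle fused along C5-C4 to the ring of the quinone.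

The saddle point and the minima on both sides were optimised at B3LYP-D3(BJ)/def2-SVP in the gas phase; every other level is a single point on those geometries. How high is the barrier at the geometry's own level, and what do the two other levels make of it? A convention comes before any value: energies are given in electronic energy at B3LYP-D3(BJ)/def2-SVP in the gas phase, unless something else is named, and a barrier is counted from the separated molecules.

For the approach of the two molecules the calculation finds a barrier of 9.6 kcal/mol in electronic energy above the separated molecules at B3LYP-D3(BJ)/def2-SVP in the gas phase. The step ends with a -44.6 kcal/mol reaction energy in electronic energy between the separate, relaxed molecules of the two sides at B3LYP-D3(BJ)/def2-SVP in the gas phase.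

Next, with the basis set kept, the single points yield a barrier of 13.8 kcal/mol in electronic energy above the separated molecules at ωB97X-D/def2-SVP//B3LYP-D3(BJ)/def2-SVP in the gas phase. As for the shift, set against B3LYP-D3(BJ)/def2-SVP, ωB97X-D/def2-SVP//B3LYP-D3(BJ)/def2-SVP raises the barrier, counted from the separated molecules, by 4.3 kcal/mol, both in electronic energy in the gas phase. The accompanying value for the whole step is a -53.4 kcal/mol reaction energy in electronic energy between the separate, relaxed molecules of the two sides at ωB97X-D/def2-SVP//B3LYP-D3(BJ)/def2-SVP in the gas phase.

The remaining level has a barrier of 16.1 kcal/mol in electronic energy above the separated molecules at ωB97M-V/def2-TZVP//B3LYP-D3(BJ)/def2-SVP in the gas phase. Beside it stands a -46.0 kcal/mol reaction energy in electronic energy between the separate, relaxed molecules of the two sides at ωB97M-V/def2-TZVP//B3LYP-D3(BJ)/def2-SVP in the gas phase. For the barrier, set against B3LYP-D3(BJ)/def2-SVP, ωB97M-V/def2-TZVP//B3LYP-D3(BJ)/def2-SVP raises the barrier, counted from the separated molecules, by 6.5 kcal/mol, both in electronic energy in the gas phase.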